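The bonds to be made and broken stand in the labelled reaction `C[C:2](C)([C:5]#[CH:1])[O:7][S@@:4](=O)c1cccc(Cl)c1>>C[C:2](C)=[C:5]=[CH:1][S:4](=O)(c1cccc(Cl)c1)=[O:7]`: C1-S4 forms and C2-O7 breaks. The step drawn here, read from left to right, is a [2,3] rearrangement of a propargyl sulfinate to an allenyl sulfone. In the reactant `[CH:1]#[C:5][C:2](C)(C)[O:7][S@@:4](=O)c1cccc(Cl)c1`, C2 is a tertiary carbon that carries two methyl groups, the oxygen O7 and the alkyne carbon C5. C5 is joined by a triple bond to the terminal carbon C1, which bears one hydrogen. O7 links C2 to the sulfur S4. S4 also carries a double-bonded oxygen and a meta-chlorophenyl ring, and its configuration is drawn as defined. The reacting atoms are thus the chain C1, C5, C2, O7 and S4, and at the saddle point these atoms form a ring of five atoms. The new bond C1-S4 joins the two ends of that chain. In the product `C[C:2](C)=[C:5]=[CH:1][S:4](=O)(=[O:7])c1cccc(Cl)c1`, C5-C2 rises to a double bond, and C1-C5, a triple bond in the reactant, is a double bond, which makes C5 the central carbon of an allene. C2 now bears no oxygen. C1 now bears sulfur beside its hydrogen. O7-S4 rises to a double bond, S4 now bears two double-bonded oxygens, and no configuration is drawn at it.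

Counted from the reactant at its lowest located minimum: electronic energies, gas phase, geometries from B3LYP-D3(BJ)/def2-SVP throughout. -1.6 kcal/mol: by so much this step's barrier moves from M06-2X/def2-TZVP, 31.9 kcal/mol, to ωB97M-V/def2-TZVP, 30.3 kcal/mol. The median move among 85 steps of its class computed alike is -2.7 kcal/mol; eight of ten are found in the span from -3.8 kcal/mol to -1.9 kcal/mol: this step lies over the upper end of that span. An estimate for a next step of the class computed alike: its barrier at M06-2X/def2-TZVP and the class's median on top, 1.1 kcal/mol either way, for the barrier at ωB97M-V/def2-TZVP; eight of ten or more of the counted steps bear that out. With no median added, this step's two barriers, 31.9 kcal/mol and 30.3 kcal/mol, are 1.6 kcal/mol apart; the sum with the median, 29.2 kcal/mol, is 1.1 kcal/mol off, within the allowance; the allowance is the longer of the span's two sides from the median, so a step beyond the end nearer the median can still lie within the allowance. This step does not belong to the 85 steps counted.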